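Let us put the step on the board: `C1C[C@@H:9]([N:8]=[N+:5]=[N-:7])[C:6](C2CC2)=[CH:1]C1>>C1C[CH:9]=[C:6](C2CC2)[C@@H:1]([N:7]=[N+:5]=[N-:8])C1`. On the left we have a six-membered carbon ring. The azide group sits on C9, which also carries one hydrogen, and the cyclopropyl group sits on the neighbouring C6. C6 is double-bonded to C1, and C1 carries one hydrogen. Within the azide group, N8 is the nitrogen on carbon, N5 the central one and N7 the terminal one.

As drawn, from left to right, this step is a [3,3]-sigmatropic shift of an allylic azide (Winstein rearrangement). The two sides of this step are mirror images of one molecule, which a drawing without stereo marks does not show: the step is degenerate.

Now we compare the two sides. N7-C1 forms and N8-C9 breaks. In the ring, C9-C6 rises to a double bond and C6-C1 drops to a single bond. Before we go on, a word on terms: by bond order is meant the Wiberg bond order in the IAO basis, by charge the IAO charge, at B3LYP-D3(BJ)/def2-SVP.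

So we have some questions for the board. How long are the two reacting bonds at the saddle point? How far has each of them come there? Which of them changes first? And where does the saddle point lie between the two ends?

We start with the yardsticks at the ends, N8-C9 measuring 1.49 Å at the reactant end of the path and N7-C1 measuring 1.50 Å at the product end of the path. Between them stands the optimised structure, with N7-C1 at 2.19 Å and N8-C9 at 2.17 Å at the transition state. In bond order the picture is this: N8-C9 stands at 65% of its change in bond order, and N7-C1 stands at 33% of its change in bond order. As for the sequence, along the path N8-C9 changes before N7-C1. Taking the pair as a whole, the two forming and breaking bonds have made 49% of their change in bond order on average at the transition state, and the transition state is central.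

Is there a stopping point along the way? In the calculation, the path has a single stage, with a synchronicity of 0.68 at the transition state.

That leaves the energy, and we need our convention for it: unless something else is named, an energy here is an electronic energy at ωB97M-V/def2-TZVP on geometries from B3LYP-D3(BJ)/def2-SVP in the gas phase, and a barrier is counted from the minimum at the reactant end of the path. How high is the climb? The calculation arrives at a 26.5 kcal/mol barrier in electronic energy above the minimum at the reactant end of the path at ωB97M-V/def2-TZVP//B3LYP-D3(BJ)/def2-SVP in the gas phase. And where does the step end? It closes with a reaction energy in electronic energy between the minima at the two ends of the path at ωB97M-V/def2-TZVP//B3LYP-D3(BJ)/def2-SVP in the gas phase that comes to -0.1 kcal/mol.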